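I begin with what the forecaster could see. It could see two structures, the bonds that change, the level and the medium. It could see no number of the calculation. I write the reaction down: `Fc1ccc([N:7]=[N+:3]=[N-:1])cc1.CC[C:8]#[CH:5]>>CC[c:8]1[n:1][n:3][n:7](-c2ccc(F)cc2)[cH:5]1`. The step drawn here, read from left to right, is a 1,3-dipolar cycloaddition of an azide to an alkyne. Partner A is `[N-:1]=[N+:3]=[N:7]c1ccc(F)cc1`, which bears N1, N3 and N7, and partner B is `[CH:5]#[C:8]CC`, which bears C5 and C8.

I read the structures now. N7 carries the para-fluorophenyl ring. C8 carries the ethyl group, and C5 carries a hydrogen. The bonds N7-C5 and N1-C8 form. The product has a five-membered ring.

Now the forecast, step by step. The forecaster reasoned that neither partner was strongly activated. It reasoned that bringing two molecules together would add a further cost in free energy. The forecaster inferred its figure for the barrier from these two points.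

Next, the lengths. The forecaster judged that N1 was the more reactive end of the azide. It thought that N7 would be calmed by conjugation with the ring. It thought that the ethyl group would encumber C8 and leave the terminal carbon C5 open. The forecaster expected these effects to pull in opposite directions. It expected N7-C5 to be slightly shorter, since C5 would approach more closely. It expected N1-C8 to be slightly longer because of the ethyl group on C8. The forecaster pictured a transition state midway along the path.

I leave the forecast and turn to the calculation. I commit to the geometry before any energy. The calculation finds a single imaginary frequency of 389i cm-1 at the saddle point. The optimised structure has N7-C5 measuring 2.22 Å at the transition state. The forecast of 2.18 Å for N7-C5 was 0.04 Å too short, which counts as a hit. The other new bond is N1-C8 measuring 2.15 Å. The forecast of 2.26 Å for N1-C8 was 0.11 Å too long, which counts as a hit. Set side by side, N1-C8 at the transition state, 2.15 Å, is shorter than N7-C5, 2.22 Å. The forecast that N7-C5 would be the shorter of the two does not hold. For comparison, the finished ring has N7-C5 measuring 1.37 Å at the product end of the path and N1-C8 measuring 1.37 Å.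

Lengths alone are too little for me. I need a second measure. By bond order is meant the Wiberg bond order in the IAO basis, by charge the IAO charge, at B3LYP-D3(BJ)/def2-SVP. The new bonds stand at a bond order of 0.26 for N7-C5 at the transition state and a bond order of 0.31 for N1-C8. The two bonds inside the partners stand at a bond order of 2.11 for N3-N1 and a bond order of 2.53 for C5-C8. N7-C5 has made 22% of its change in bond order, and N1-C8 has made 23% of its change in bond order. The two forming bonds have made 22% of their change in bond order on average. The blind forecast that the transition state would be central does not hold: the saddle point is early.

I add the remaining detail of the saddle point. N1-C8 and N7-C5 are about equally far along at the transition state. The calculation adds a synchronicity of 0.96 at the transition state. N7-C5 makes up 34% of the stretching of the two forming bonds in the imaginary mode, and N1-C8 makes up 66% of the stretching of the two forming bonds in the imaginary mode. Along the path the bonds change in one stage.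

Now I turn to the energies. What follows is free energy (low modes after Grimme, 1 M) at M06-2X/def2-TZVP on geometries from B3LYP-D3(BJ)/def2-SVP in the gas phase, with each barrier counted from the separated molecules, wherever nothing else is named. The orbitals come next. The gap from the HOMO of partner B to the LUMO of partner A at B3LYP-D3(BJ)/def2-SVP, 6.1 eV, is smaller than the gap from the HOMO of partner A to the LUMO of partner B at B3LYP-D3(BJ)/def2-SVP, 7.4 eV. Over the whole step there is a reaction energy that comes to -51.4 kcal/mol between the separate, relaxed molecules of the two sides, in free energy (low modes after Grimme, 1 M) at M06-2X/def2-TZVP//B3LYP-D3(BJ)/def2-SVP in the gas phase. I split the electronic climb into its parts. The 19.4 kcal/mol of electronic energy to distort partner A, the 7.6 kcal/mol of electronic energy to distort partner B and the electronic interaction energy of -12.5 kcal/mol between them add up to the barrier of 14.5 kcal/mol in electronic energy above the separated molecules at B3LYP-D3(BJ)/def2-SVP in the gas phase. One height remains. The step has a barrier that comes to 34.4 kcal/mol above the separated molecules, in free energy (low modes after Grimme, 1 M) at M06-2X/def2-TZVP//B3LYP-D3(BJ)/def2-SVP in the gas phase. The blind forecast of 28.5 kcal/mol for the barrier in free energy (low modes after Grimme, 1 M) above the separated molecules at M06-2X/def2-TZVP//B3LYP-D3(BJ)/def2-SVP in the gas phase was 5.9 kcal/mol too low.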